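I begin at the reactant end of the path. Two separate molecules stand there, and every bond is as drawn on the left. I write the step out in full: `COc1cccc([C:1]#[N+:2][O-:5])c1.C[C:9]#[CH:8]>>COc1cccc(-[c:1]2[n:2][o:5][cH:8][c:9]2C)c1`. The step drawn here, read from left to right, is a 1,3-dipolar cycloaddition of a nitrile oxide to an alkyne.

I read the left side now. One partner is `COc1cccc([C:1]#[N+:2][O-:5])c1`. It has a benzene ring with a methoxy group and, on another ring carbon, the chain C1, N2, O5. C1 is bonded to that ring carbon and drawn triple to N2. N2 bears the formal positive charge. O5 bears the formal negative charge and is bonded to N2 alone. The other partner is `[CH:8]#[C:9]C`. Its C9 carries the methyl group, its C8 carries a hydrogen, and C9-C8 is drawn triple.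

Now the right side. The drawn result is `COc1cccc(-[c:1]2[n:2][o:5][cH:8][c:9]2C)c1`. It holds a five-membered ring made of C1, N2, O5, C8 and C9. The methyl group stands on C9, and C9 is joined to C1. The hydrogen stands on C8, and C8 is joined to O5. The benzene ring stays on C1. N2 and O5 stay bonded to each other. Two bonds must form: C1-C9 is one and O5-C8 is the other.

That settles the map of the bonds. The energies and the place of the pass are still open. I fix my terms before I count anything. The level is B3LYP-D3(BJ)/def2-SVP in the gas phase and the energies are given in electronic energy, unless something else is named; a barrier is counted from the complex of the two partners. Bond orders are Wiberg bond orders in the IAO basis and charges are IAO charges.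

I take the open matters one at a time. Where does the transition state lie? In the calculation, 26% of the stretch of the path in which the bonds change lies before the transition state. I commit to that and look at C1 and C9, then at O5 and C8. The point at 26% of the stretch of the path in which the bonds change has an electronic energy at B3LYP-D3(BJ)/def2-SVP in the gas phase of 19.2 kcal/mol above the complex of the two partners, with 2.23 Å for C1-C9 (bond order 0.26), 2.26 Å for O5-C8 (0.23).

How high is the barrier? The calculation gives a 19.2 kcal/mol barrier at B3LYP-D3(BJ)/def2-SVP in the gas phase, in electronic energy, above the complex of the two partners, and beside it stands a 21.5 kcal/mol barrier at ωB97M-V/def2-TZVP//B3LYP-D3(BJ)/def2-SVP in the gas phase, in electronic energy, above the complex of the two partners. Is this transition state early or late? Early or late is judged here by the bond orders: on average the two forming bonds have come 21% of their way at the transition state (early under 40%, late over 60%), which makes it early; the place on the way, in per cent of the stretch, is a second measure.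

I note one thing on the profile as a whole. The path has a single stage.

I go on to C1-C9 and O5-C8 once more. The point at 98% of the stretch of the path in which the bonds change has an electronic energy at B3LYP-D3(BJ)/def2-SVP in the gas phase of 59.2 kcal/mol below the complex of the two partners, with 1.49 Å for C1-C9 (bond order 1.15), 1.47 Å for O5-C8 (1.05). The path goes on beyond the point at 98% of that stretch: the energy there is still 12.7 kcal/mol above the minimum at the product end of the path. For the whole step the calculation finds a reaction energy of -71.9 kcal/mol at B3LYP-D3(BJ)/def2-SVP in the gas phase, in electronic energy, between the minima at the two ends of the path.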